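The bonds that have to be made and broken are named by the atom labels of the drawn reaction, `CC[N:4]=[N+:2]=[N-:5].CC[C:6](C)=[CH2:3]>>CC[N:4]1[N:2]=[N:5][C@@:6](C)(CC)[CH2:3]1`. The step drawn here, read from left to right, is a 1,3-dipolar cycloaddition of an azide to an alkene.

Two bonds form, N4-C3 and N5-C6, and each of them joins one molecule to the other. The azide, `CC[N:4]=[N+:2]=[N-:5]`, is ethyl azide, a chain of three nitrogen atoms. N4 bears the ethyl group, N2 stands in the middle of the chain with a formal positive charge, and N5 is the terminal atom, with a formal negative charge and no substituent. The alkene, `[CH2:3]=[C:6](C)CC`, has its double bond between C3 and C6. C3 is a methylene end with two hydrogens. C6 carries a methyl group and an ethyl group and has no hydrogen. Neither reactant has a stereocentre.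

The pairing is fixed by the drawing: the substituted nitrogen N4 meets the methylene carbon C3, and the terminal nitrogen N5 meets the disubstituted carbon C6. The opposite pairing of the azide ends with the alkene carbons is not part of this case. On the azide side, N4-N2 drops to a single bond. On the alkene side, C3-C6 drops to a single bond. N2-N5 is drawn double on both sides of the arrow. No atom leaves either molecule.

The product, `CC[N:4]1[CH2:3][C@:6](C)(CC)[N:5]=[N:2]1`, holds a new five-membered ring and carries no formal charge. N4 now bears the ethyl group and two ring neighbours, and C3 is a ring methylene. C6 now bears four carbon or nitrogen neighbours and is a stereocentre, drawn in one configuration.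

Counted from the separated molecules; in this class two molecules meet at the saddle point; all at B3LYP-D3(BJ)/def2-SVP, geometries and harmonic frequencies too, as ideal gases at 298.15 K and 1 atm each. A Gibbs free energy of activation adds to the electronic barrier the changes in zero-point energy, thermal enthalpy and, times minus the temperature, entropy. 15.3 kcal/mol in electronic energy, 28.7 kcal/mol in free energy: a correction of +13.4 kcal/mol. By itself the entropy term is +13.0 kcal/mol: two molecules that moved freely are one unit at the saddle point, and that motion is now vibration. 470 reactions of the class are counted: their median correction is +13.9 kcal/mol, and four of five run from +12.9 kcal/mol to +15.1 kcal/mol; here it lies inside that range. What to try on a further reaction of the class: add 13.9 kcal/mol, allow a margin of 1.2 kcal/mol; at least four cases in five stayed inside that. This reaction's own sum, 29.2 kcal/mol, misses the computed 28.7 kcal/mol by 0.5 kcal/mol: inside the margin.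

How often such an estimate holds was counted on some computed cases of the class; for further cases it may hold less often.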